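In the step `CS(=O)(=O)[N:2]=[N+:6]=[N-:1].C1CC[C:7](=[CH2:4])C1>>CS(=O)(=O)[N:2]1[N:6]=[N:1][CH2:4][C:7]12CCCC2`, which bonds change, and what margin belongs on the barrier of a further step of its class?

The step drawn here, read from left to right, is a 1,3-dipolar cycloaddition of an azide to an alkene.

Two bonds have to be made, N2-C7 and N1-C4, and no bond breaks outright in the drawing: C7-C4 drops to a single bond, and N2-N6 drops to a single bond. The azide is methanesulfonyl azide, a chain of three nitrogens. N2 carries the methylsulfonyl group, N6 in the middle has the formal positive charge, and N1 at the end has the formal negative charge. The alkene is methylenecyclopentane, a five-membered carbon ring in which C7 is a ring member, and C4, the methylene end of the double bond, stands outside the ring. C7 is bonded to two ring carbons as well as to C4, and C4 bears two hydrogens. The product is a five-membered triazoline ring made of N2, N6, N1, C4 and C7, and it carries no formal charges. C7 is a spiro centre, shared by this ring and the carbon ring. N2 is bonded to sulfur, N6 and C7.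

Barriers are told in electronic energy, at B3LYP-D3(BJ)/def2-SVP; the geometries are those optimised in the gas phase, and a solvent model enters by single-point energies on them; a barrier is counted from the separated molecules. This step's barrier is 9.0 kcal/mol in the gas phase and 9.6 kcal/mol in a conductor-like polarizable continuum model of toluene: a change of +0.6 kcal/mol. Across the 759 steps counted in this class, the median shift of the barrier is +0.9 kcal/mol; eight of ten lie between +0.4 kcal/mol and +1.6 kcal/mol; this step is one of the counted; it lies within that span. If a further step of this class is in question, the barrier in the gas phase plus 0.9 kcal/mol serves as the estimate of the one in the conductor-like model of toluene, plus or minus 0.7 kcal/mol, the span's greatest distance from the median; the margin is on the shift alone, not on how true the continuum model is; more than half of the median shift is margin here (0.7 kcal/mol of 0.9 kcal/mol): the direction carries to a further step, the size much less so. Worked through for this step, 9.0 kcal/mol plus 0.9 kcal/mol equals 9.9 kcal/mol; the barrier computed in the conductor-like model of toluene is 9.6 kcal/mol, a distance of 0.3 kcal/mol, inside the margin; had nothing been added, 0.6 kcal/mol would lie between the two. On the same geometries the more reliable ωB97M-V/def2-TZVP gives this step a gas-phase barrier of 17.1 kcal/mol.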